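Which bonds change when this amine borane meets this carbonyl compound, and what barrier does the calculation give for the step?

Look at what sits on the reacting atoms in `[BH3-:6][NH3+:1].COC(OC)[C:3](C)=[O:7]>>[BH2:6][NH2:1].COC(OC)[C@H:3](C)[OH:7]`: boron B6 and nitrogen N1 are joined to each other and each carries three hydrogens, while the carbonyl carbon C3 carries a methyl group and a carbon bearing two methoxy groups.

As drawn, from left to right, this step is a transfer of two hydrogens from an amine borane to a carbonyl group.

Take the hydrogens one at a time. H6 stands on B6 and passes to C3, so B6-H6 breaks and H6-C3 forms. H1 stands on N1 and passes to the carbonyl oxygen O7, so N1-H1 breaks and H1-O7 forms. C3-O7 drops to a single bond, and O7 ends as a hydroxyl oxygen. C3 then holds four different groups: the former H6, the hydroxyl group, the methyl group and the dimethoxy-bearing carbon. B6 is drawn with a formal negative charge and N1 with a formal positive one in the reactant. In the product, each is drawn with two hydrogens and no formal charge.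

The level is B3LYP-D3(BJ)/def2-SVP throughout, and the kind of energy is electronic; as its zero a barrier has the separated molecules; nothing was optimised in a solvent model: the gas-phase geometries are kept, and the energy in such a model is computed on them as they are.

For this step the calculation gives a barrier of 7.0 kcal/mol in a conductor-like polarizable continuum model of acetonitrile and of 8.4 kcal/mol in the SMD (solvation model based on density) continuum model of acetonitrile: a change of +1.4 kcal/mol.

Among the steps counted for the class, 292 in all, the median of the shifts is +1.4 kcal/mol, and +1.1 kcal/mol to +1.6 kcal/mol is the span of eight in ten; this step belongs to those counted and lies within that span.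

If a further step of this class is in question, add 1.4 kcal/mol to its barrier in the conductor-like model of acetonitrile to estimate the one in the SMD model of acetonitrile; the margin on that is 0.3 kcal/mol (so far does the span reach from its median); what the margin covers is the shift's spread among the counted steps, not a model's error.

Put to this step, the rule gives 7.0 kcal/mol plus 1.4 kcal/mol, or 8.4 kcal/mol: to the tenth the barrier computed in the SMD model of acetonitrile; without the 1.4 kcal/mol of the rule the gap is 1.4 kcal/mol.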